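`Fc1cc(F)cc(C[N+:2]([B-:5](F)(F)[CH2:1][CH:3]=[CH2:4])=[CH2:9])c1>>Fc1cc(F)cc(C[N:2]([B:5](F)F)[CH2:9][CH2:4][CH:3]=[CH2:1])c1`

`Fc1cccc(C[N+:2]([B-:5](F)(F)[CH2:1][CH:3]=[CH2:4])=[CH2:9])c1>>Fc1cccc(C[N:2]([B:5](F)F)[CH2:9][CH2:4][CH:3]=[CH2:1])c1`

Each of the two reactions drawn here, read from left to right, is a transfer of the allyl group from boron to the imine carbon within the adduct of an allylborane with an imine, over a ring of six, giving an aminoborane.

What stays the same in both reactions is the whole reacting core. In the 3,5-difluorophenyl member and the 3-fluorophenyl member alike, boron B5 carries two fluorines and an allyl group and is bonded to the imine nitrogen N2. The allyl group runs from C1, the methylene on boron, through C3 to the alkene end C4. N2 is double-bonded to the methylene carbon C9 and also carries a benzyl group. As drawn, N2 has the plus charge and B5 the minus charge.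

The bench chemist's bookkeeping is the same for both: C4-C9 forms and C1-B5 breaks. In the same step, C3-C1 rises to a double bond, while C4-C3 and N2-C9 each drop to a single bond. The allyl group therefore lands on C9 through its far end.

The one thing changed is the fluorine count on the benzyl ring. The 3-fluorophenyl member has a single fluorine, meta to the ring carbon that holds the benzyl methylene. The 3,5-difluorophenyl member has fluorines at both meta positions. This group sits further off: the benzyl methylene stands between its ring and N2, and its own atoms make or break nothing as drawn.

Each product is an aminoborane with no formal charges. N2 carries the boron with its two fluorines, the benzyl group and a four-carbon chain running through C9 and C4 to C3 and C1, with the double bond now between C3 and C1.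

Either member's barrier starts from the reactant at its lowest located minimum; the numbers compared are electronic energies in the gas phase; two barriers that lie 1.0 kcal/mol or less apart count as too close to call; the geometries come from B3LYP-D3(BJ)/def2-SVP for both levels.

The 3,5-difluorophenyl member's barrier stands at 4.9 kcal/mol and the 3-fluorophenyl member's at 5.1 kcal/mol at B3LYP-D3(BJ)/def2-SVP, a gap of 0.2 kcal/mol: too close to call.

For the 3,5-difluorophenyl member the barrier at ωB97M-V/def2-TZVP is 7.6 kcal/mol, for the 3-fluorophenyl member it is 9.2 kcal/mol, a gap of 1.6 kcal/mol with the 3,5-difluorophenyl member as the lower.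

Set against B3LYP-D3(BJ)/def2-SVP, ωB97M-V/def2-TZVP moves the 3,5-difluorophenyl member's barrier by +2.7 kcal/mol and the 3-fluorophenyl member's by +4.1 kcal/mol: the gap (the 3-fluorophenyl member's barrier less the 3,5-difluorophenyl member's) goes from +0.2 kcal/mol to +1.6 kcal/mol and so moves by 1.4 kcal/mol.

Taking the counted pairs of the class together, 101 pairs of 97 reactions, by size, the median move is 4.1 kcal/mol for a barrier and 0.4 kcal/mol for a gap, and eight gaps of ten move by 0.7 kcal/mol or less; among the 71 pairs with a called gap at B3LYP-D3(BJ)/def2-SVP the order is the same at ωB97M-V/def2-TZVP for 70, the other way round for none and too close to call for 1; this pair is among those counted.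

If a further pair of this class is in question, what the gap is at B3LYP-D3(BJ)/def2-SVP serves as the estimate at ωB97M-V/def2-TZVP, and eight of ten stay within 0.7 kcal/mol of that; a single barrier is another matter: its median move, 4.1 kcal/mol, is at least twice the gap's, 0.4 kcal/mol; these numbers leave aside how near either level comes to the truth.

This pair's own move of the gap, 1.4 kcal/mol, lies beyond the 0.7 kcal/mol that covers eight cases of ten; at B3LYP-D3(BJ)/def2-SVP the two are too close to call; at ωB97M-V/def2-TZVP the 3,5-difluorophenyl member has the lower barrier.

How often such an estimate holds was counted on some computed cases of the class; for further cases it may hold less often.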